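`[CH:5]#[N+:8][CH2-:4].NC(=O)[CH:2]=[CH2:9]>>NC(=O)[C@H:2]1[CH2:4][N:8]=[CH:5][CH2:9]1`

`c1ccc([C:5]#[N+:8][CH2-:4])cc1.NC(=O)[CH:2]=[CH2:9]>>NC(=O)[C@@H:2]1[CH2:4][N:8]=[C:5](c2ccccc2)[CH2:9]1`

Taken from left to right as drawn, the one reaction is a 1,3-dipolar cycloaddition of a nitrile ylide to an alkene and so is the other.

The hydrogen member and the phenyl member share one partner on the left: acrylamide, with the amide group on C2 and a double bond between C2 and C9. Beside it stands the nitrile ylide, a chain of C5, N8 and C4, with C5 triply bonded to N8, a positive formal charge on N8 and a negative one on the methylene end, C4. On the right of each reaction stands a single molecule, a five-membered ring carrying the amide group. Its ring runs from C2 through C4, N8, C5 and C9 and back to C2. In both members, C5-C9 forms and C4-C2 forms as new bonds, and C9-C2 drops to a single bond. The triple bond between carbon and nitrogen on the left is a double bond on the right, and the two formal charges are gone. The one group that is changed stands on C5: the hydrogen member has a hydrogen atom there, the phenyl member a phenyl ring. On the left, C5 is the ylide's end opposite the methylene carbon. On the right, the group sits on that same atom, now a ring carbon double-bonded to N8 and bonded to C9, directly on an atom whose bonds change.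

The same structures, those optimised in the gas phase, are used in both media; lower means further towards the negative; at 1.0 kcal/mol or less apart, two reaction energies are too close to call; both reaction energies are defined alike: the difference between the separate, relaxed molecules of the two sides, with the left-hand side subtracted; neither the kind of energy nor the level changes: each number is an electronic reaction energy at B3LYP-D3(BJ)/def2-SVP.

The hydrogen member has a reaction energy of -70.6 kcal/mol in the gas phase, the phenyl member one of -72.5 kcal/mol; the difference comes to 1.9 kcal/mol, and the lower value belongs to the phenyl member.

The hydrogen member's reaction energy in a conductor-like polarizable continuum model of toluene amounts to -70.1 kcal/mol, the phenyl member's to -72.1 kcal/mol, so that the phenyl member lies 2.0 kcal/mol lower.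

The phenyl member's reaction energy less the hydrogen member's equals the energy of an exchange on paper, in which the phenyl member's reaction runs forwards and the hydrogen member's backwards.

The hydrogen member's reaction energy shifts by +0.5 kcal/mol between the gas phase and the conductor-like model of toluene; the phenyl member's shifts by +0.4 kcal/mol: the difference goes from -1.9 kcal/mol to -2.0 kcal/mol, a change of 0.1 kcal/mol.

For 149 pairs from 176 reactions of the class, one reaction energy shifts by 0.3 kcal/mol and a pair's difference by 0.2 kcal/mol (median sizes); in eight pairs out of ten the difference changes by 0.3 kcal/mol at most; ranking is possible in the gas phase for 115 pairs: in the conductor-like model of toluene the ranking comes out the same in 113, opposite in none, too close to call in 2; this pair is part of that count.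

In the case of one more pair from this class, no correction is applied: the difference in the gas phase is taken over in the conductor-like model of toluene, and eight times out of ten that misses by 0.3 kcal/mol or less; the lower member stays the lower in 113 of 115 pairs that can be ranked; the 0.2 kcal/mol of a difference compares with 0.3 kcal/mol for a reaction energy on its own: larger, though not double; the accuracy of the continuum model is not what these counts test.

In this pair the difference changes by 0.1 kcal/mol, within the rule's 0.3 kcal/mol; the ranking is the same both times: the phenyl member lies lower in the gas phase and in the conductor-like model of toluene.

How often such an estimate holds was counted on some computed cases of the class; for further cases it may hold less often.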